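I begin with the drawing: `C1CC1S[C:3]([O:4][CH2:2][CH:1]=[CH2:8])=[S:7]>>C1CC1S[C:3](=[O:4])[S:7][CH2:8][CH:1]=[CH2:2]`. On the left, C3 carries three heteroatoms: O4, S7 and a second sulfur that bears the cyclopropyl ring. That second sulfur and its ring stand outside the reacting atoms. O4 holds the allyl chain through C2. C1 is the middle carbon of that chain, and C8 is its terminal alkene carbon. S7 is the thiocarbonyl sulfur on C3.

Now I read the changes. S7-C8 forms. O4-C2 breaks. C3-O4 rises to a double bond, and S7-C3 drops to a single bond. C2-C1 rises to a double bond, and C1-C8 drops to a single bond. The allyl chain has turned end for end: C8 now holds the sulfur, and C2 is the alkene end.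

As drawn, from left to right, this step is a [3,3] rearrangement of an O-allylic thiono compound to the S-allylic thiolo compound, drawn as one step. At the transition state the reacting atoms form a ring of six atoms, in a chair.

I have one saddle point, and I want its height. What do I mean by that height? Which kind of energy do I quote? How far does the number move from one kind to the next? Where does the step lead? I take these in turn.

I settle the convention before I quote anything. Unless something else is named, barriers are counted from the reactant at its lowest located minimum and given in electronic energy, in the gas phase, at ωB97M-V/def2-TZVP//B3LYP-D3(BJ)/def2-SVP. Starting from the bare electronic energy, the calculation assigns this saddle point a barrier of 29.7 kcal/mol in electronic energy above the reactant at its lowest located minimum at ωB97M-V/def2-TZVP//B3LYP-D3(BJ)/def2-SVP in the gas phase.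

Zero-point energy is my next term. With it, the step has a barrier of 28.4 kcal/mol in electronic energy with zero-point energy above the reactant at its lowest located minimum at ωB97M-V/def2-TZVP//B3LYP-D3(BJ)/def2-SVP in the gas phase. At B3LYP-D3(BJ)/def2-SVP in the gas phase, electronic energy with zero-point energy in place of electronic energy lowers the barrier, counted from the reactant at its lowest located minimum, by 1.3 kcal/mol.

I move on to enthalpy. Here the step carries a barrier of 28.1 kcal/mol in enthalpy above the reactant at its lowest located minimum at ωB97M-V/def2-TZVP//B3LYP-D3(BJ)/def2-SVP in the gas phase. At B3LYP-D3(BJ)/def2-SVP in the gas phase, enthalpy in place of electronic energy lowers the barrier, counted from the reactant at its lowest located minimum, by 1.6 kcal/mol.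

I turn to free energy. The harmonic treatment brings a barrier of 29.3 kcal/mol in free energy (harmonic, 1 atm) above the reactant at its lowest located minimum at ωB97M-V/def2-TZVP//B3LYP-D3(BJ)/def2-SVP in the gas phase. At B3LYP-D3(BJ)/def2-SVP in the gas phase, free energy (harmonic, 1 atm) in place of electronic energy moves the barrier, counted from the reactant at its lowest located minimum, by 0.4 kcal/mol: the two values count as about the same.

Low modes are the next thing to treat. Handled after Grimme, they leave a barrier of 29.0 kcal/mol in free energy (low modes after Grimme, 1 atm) above the reactant at its lowest located minimum at ωB97M-V/def2-TZVP//B3LYP-D3(BJ)/def2-SVP in the gas phase. At B3LYP-D3(BJ)/def2-SVP in the gas phase, free energy (low modes after Grimme, 1 atm) in place of electronic energy moves the barrier, counted from the reactant at its lowest located minimum, by 0.7 kcal/mol: the two values count as about the same.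

The standard state remains. The standard state of a free energy is the reference condition at which every species is counted, and for dissolved species it is a fixed concentration. I now switch both free energies to the molar state. The harmonic treatment carries a barrier of 29.3 kcal/mol in free energy (harmonic, 1 M) above the reactant at its lowest located minimum at ωB97M-V/def2-TZVP//B3LYP-D3(BJ)/def2-SVP in the gas phase, and the Grimme treatment carries a barrier of 29.0 kcal/mol in free energy (low modes after Grimme, 1 M) above the reactant at its lowest located minimum at ωB97M-V/def2-TZVP//B3LYP-D3(BJ)/def2-SVP in the gas phase.

Where does the step lead? The step ends with a reaction energy that comes to -9.8 kcal/mol in electronic energy between the minima at the two ends of the path at ωB97M-V/def2-TZVP//B3LYP-D3(BJ)/def2-SVP in the gas phase. I close on a reaction energy that comes to -8.7 kcal/mol in electronic energy between the minima at the two ends of the path at B3LYP-D3(BJ)/def2-SVP in the gas phase.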